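`[Rh+2:6]<-1<-2<-3<-4(<-[cH]5[cH]4[cH]1[cH-]2[cH]53)(<-[n:4]1c(nnc2C(C)(OC(C)(C)c21)C)-c1[cH:3]cc2c(cccc2)n1)[O:2]C(=[O:1])C(C)(C)C`

Next to the metal Rh6 sit a five-membered carbon ring held side-on, the triazine nitrogen N4 and the carboxylate oxygen O2, and the step is this: `[Rh+2:6]<-1<-2<-3<-4(<-[cH]5[cH]4[cH]1[cH-]2[cH]53)(<-[n:4]1c(nnc2C(C)(OC(C)(C)c21)C)-c1[cH:3]cc2c(cccc2)n1)[O:2]C(=[O:1])C(C)(C)C>>[Rh+2:6]<-1<-2<-3<-45(<-[O:2]=C([OH:1])C(C)(C)C)(<-[cH]6[cH]1[cH]2[cH]3[cH-]46)<-[n:4]1c(nnc2C(OC(c21)(C)C)(C)C)-c1nc2ccccc2c[c:3]15`. In the starting complex Rh6 carries cyclopentadienyl and pivalate. Behind the geometries and energies stands the neural network potential OrbMol v2. The triazine is fused to a five-membered ring containing one oxygen and carries a quinoline on the carbon beside N4, and C3, holding H3, is the quinoline carbon next to that junction. The carboxylate ends in a tert-butyl group, and its second oxygen, O1, is joined only to the carboxylate carbon. What happens here is a carbon-hydrogen cleavage at rhodium in which a bound carboxylate takes the hydrogen. As drawn, Rh6-C3 and H3-O1 form, and C3-H3 breaks. The new metal-carbon bond closes a five-membered ring through Rh6, N4, two carbons and C3, and the resulting carboxylic acid stays on Rh6 through O2. This is one step of the cycle, from a complex taken as already formed. Opening the carboxylate chelate comes before this step and is not in the barrier.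

Does C3 lie near the metal before the step begins? The drawing leaves it out, but at the start C3 is in contact with Rh6. How far along are the bonds at the transition state? Rh6-C3 moves from 2.48 Å through 2.19 Å at the transition state to 2.01 Å. C3-H3 is 1.08 Å in the reactant form and 1.24 Å in the transition structure. H3-O1 is 1.42 Å in the transition structure and 0.98 Å in the product form. What path does the moving hydrogen follow? The angle C3-H3-O1 is 169° at the saddle point. Does O2 keep its place on the metal while its partner takes the hydrogen? Rh6-O2 moves from 2.02 Å in the reactant form to 2.06 Å at the saddle and to 2.13 Å in the product form. Does the nitrogen hold its place as well? Rh6-N4 moves from 2.13 Å through 2.13 Å at the saddle point to 2.14 Å. At the transition state the angle N4-Rh6-C3 is 78°, in the product form 79°, and the angle O2-Rh6-C3 measures 99° at the transition state.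

The system is a singly charged cation, computed without a counterion. OrbMol v2 was fitted to ωB97M-V/def2-TZVPD, and a small network trained at this level on similar steps corrected the electronic energies. Zero-point energy is missing from the electronic energies, while a hydrogen moves in this step. Barriers start from the starting form, in gas-phase electronic energy. The path from the reactant form crosses a 7.6 kcal/mol barrier. The barrier rests on one initial conformer. The second minimum sits 14.1 kcal/mol below the first. From there the product form faces a return barrier of 21.7 kcal/mol.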